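In `COC(=O)[N-:8][N+:7](C)=[CH2:1].CO/[CH:9]=[CH:5]/C>>COC(=O)[N:8]1[N:7](C)[CH2:1][C@@H:9](OC)[C@@H:5]1C`, C1-C9 and N8-C5 form, while C1-N7 and C9-C5 each drop to a single bond. The step drawn here, read from left to right, is a 1,3-dipolar cycloaddition of an azomethine imine to an alkene.

What does the dipole bring to these bonds? In `COC(=O)[N-:8][N+:7](C)=[CH2:1]`, C1 is a methylene end, double-bonded to N7. N7 carries a positive formal charge and a methyl group and is single-bonded to N8, which carries a negative formal charge and a methoxycarbonyl group.

What does the alkene bring? In `CO/[CH:9]=[CH:5]/C`, the double bond joins C9 and C5. C9 bears a methoxy group and a hydrogen, C5 a methyl group and a hydrogen, and the methoxy and methyl groups are drawn trans across the double bond.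

Which end meets which? The methylene end C1 meets C9, the carbon with the methoxy group, and N8 meets C5, the carbon with the methyl group.

What is new in the product, `COC(=O)[N:8]1[N:7](C)[CH2:1][C@@H:9](OC)[C@@H:5]1C`? It has a five-membered ring of N8, N7, C1, C9 and C5. Both formal charges are gone, and C9 and C5 are now stereocentres.

On geometries from B3LYP-D3(BJ)/def2-SVP throughout: electronic energies in the gas phase, with barriers from the separated molecules. The transition state computed for this step is the endo one. Endo and exo go by the alkene's methyl group here, and not by its ether group. 20.0 kcal/mol at B3LYP/def2-SVP, 9.0 kcal/mol at B3LYP-D3(BJ)/def2-SVP: this step's barrier moves by -11.0 kcal/mol between the two. The median move among 339 steps of its class computed alike is -9.6 kcal/mol; eight of ten moves range from -10.8 kcal/mol to -8.3 kcal/mol: this step lies under the lower end of that span. What to allow for on a next step of this class computed alike: 1.3 kcal/mol around the barrier at B3LYP/def2-SVP with the class's median added, as in eight of ten or more of these steps. This step's own barriers, 20.0 kcal/mol at B3LYP/def2-SVP and 9.0 kcal/mol at B3LYP-D3(BJ)/def2-SVP, differ by 11.0 kcal/mol; after the median is added the sum, 10.4 kcal/mol, stands 1.4 kcal/mol away, outside the allowance. This step does not belong to the 339 steps counted.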